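`C[C:5]#[N+:6][O-:7].CO/[CH:1]=[CH:2]/C=O`

A ring of five atoms carries every bond change in this reaction: C5, N6 and O7 come from one molecule, C1 and C2 from the other. The molecule that supplies the three-atom chain is acetonitrile oxide, `C[C:5]#[N+:6][O-:7]`. Its C5 bears a methyl group and is joined by a triple bond to N6; N6 carries a formal positive charge and is bonded to O7, which carries a formal negative charge. The other molecule, `CO/[CH:1]=[CH:2]/C=O`, is a three-carbon enal with a methoxy group at its far end. C1 and C2 are joined by a double bond, and each of them holds one hydrogen. C1 bears the methoxy group through its oxygen, C2 bears the formyl group, and the two groups stand in the (E) arrangement across the double bond. In the reaction a new bond C5-C1 joins the carbon end of the chain to the methoxy-bearing carbon, and a new bond O7-C2 joins the oxygen end to the formyl-bearing carbon. The triple bond C5-N6 becomes a double bond, and C1-C2 drops to a single bond. N6-O7 is drawn as a single bond on both sides of the arrow, and no drawn bond breaks. The product, `CO[C@H:1]1[C:5](C)=[N:6][O:7][C@@H:2]1C=O`, is an isoxazoline, a five-membered ring that runs O7, N6, C5, C1, C2 and carries no formal charges. The methyl group stays on C5, the ring carbon double-bonded to N6. The methoxy group stays on C1, which stands between C5 and C2. The formyl group stays on C2, the ring carbon bonded to O7. C1 and C2 are drawn as stereocentres, each with one hydrogen.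

A card of this reaction's class is counted over 40 reactions that we have computed ourselves, each with a path that joins its two ends; each is, as drawn, a 1,3-dipolar cycloaddition of a nitrile oxide to an alkene; all of them pair a nitrile oxide with an (E)-1,2-disubstituted alkene, come from parent structures in which the group on the nitrile oxide's carbon and the (E) group on the beta carbon of the enal are varied, and have 9 to 11 non-hydrogen atoms in all. Energies are electronic energies at ωB97M-V/def2-TZVP//B3LYP-D3(BJ)/def2-SVP in the gas phase; a barrier counts from the separated molecules. Eight of ten barriers of the card lie between 8.7 kcal/mol and 16.8 kcal/mol; the median is 11.9 kcal/mol. With each member left out in turn, the median of the others misses its barrier by 2.6 kcal/mol on the mean and comes within two kcal/mol for 45% of them. Left out in its turn, this reaction is given 11.8 kcal/mol. The barrier from the calculation itself is 17.5 kcal/mol. Among the card's barriers this one lies over the upper end of the span that holds eight of ten. At 5.7 kcal/mol too low, the estimate's miss is larger than the card's mean error of 2.6 kcal/mol. At the saddle point, C5-C1 measures 2.07 Å to 2.26 Å in eight of ten of the card's reactions, 2.17 Å by the card's estimate and 2.02 Å in the calculation; O7-C2 measures 2.21 Å to 2.47 Å in eight of ten of the card's reactions, 2.35 Å by the card's estimate and 2.35 Å in the calculation. The saddle point is early, judged by how far the bond changes have come.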